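Reading the drawing: `C(C1=NO[C@]2(C1)CC[C@@H](CC2)CNC1=NCCCN1)(NC[CH:5]S(c1c(cc(cc1C)C)C)(=O)=O)=O.[CH:6](=[CH2:4])C#N>>C1CCNC(NC[C@H]2CC[C@]3(CC(=NO3)C(NC[C@@H:5]([CH2:4][CH:6]C#N)S(=O)(=O)c3c(cc(cc3C)C)C)=O)CC2)=N1`. C5 carries the sulfonyl group with its trimethylphenyl ring, one hydrogen, and a methylene that is joined to the amide nitrogen. As drawn, C5 has three bonds, so it is the carbon with the open valence. C4 is the methylene end of the alkene, with two hydrogens and nothing else on it. Its neighbour C6 has one hydrogen and the cyano group.

As drawn, the step is an addition of a carbon radical to an alkene that carries an acceptor group.

Comparing the two sides: C5-C4 forms, and C4-C6 drops to a single bond. In the product C5 has four bonds and C6 has three, so the open valence sits on C6, right beside the cyano group.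

Open questions for the transition state: how far apart are C5 and C4 there, and how much has the alkene bond stretched? The reactant gives the reference, with C4-C6 at 1.33 Å in the path's first minimum. The saddle point has a C5-C4 length of 2.30 Å at the saddle and C4-C6 measuring 1.36 Å at the saddle. For comparison, the product has C5-C4 of length 1.55 Å at the product end and C4-C6 measuring 1.49 Å at the end of the path.

Now the energies, and how high the climb is.

The geometries and energies were obtained with OrbMol v2, a neural network potential.

One convention for everything below: counting starts at the partners' complex, in gas-phase electronic energy. The calculation yields a barrier that comes to 7.1 kcal/mol. And what of the product side? This step comes with a -25.6 kcal/mol reaction energy from start to end of the path. Only one starting conformer and arrangement of the partners was followed. The potential imitates ωB97M-V with def2-TZVPD.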